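`COC(=O)C[C:8]#[N+:6][S-:9].c1csc([CH:5]=[CH2:3])n1>>COC(=O)C[C:8]1=[N:6][S:9][C@H:5](c2nccs2)[CH2:3]1`

`COC(=O)C[C:8]#[N+:6][S-:9].C[CH:5]=[CH2:3]>>COC(=O)C[C:8]1=[N:6][S:9][C@H:5](C)[CH2:3]1`

The pair shown is made of two reactions of a single class: from left to right as drawn, a 1,3-dipolar cycloaddition of a nitrile sulfide to an alkene each time.

Same in both members: the left-hand side holds the nitrile sulfide, where C8 is triple-bonded to N6 and N6 carries S9, with a formal plus on N6 and a formal minus on S9; a methylene on C8 links it to the methyl ester. Beside it stands an alkene, double-bonded between C3 and C5, with C3 the terminal methylene end and C5 the carbon bearing one hydrogen and the varied group. The right-hand side of each member is a single molecule with a newly closed five-membered ring, and the formal charges are gone. Its ring atoms in order: C8, N6, S9, C5, C3, and back to C8.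

Two bonds form: C8-C3 and S9-C5. C3-C5 drops to a single bond. C8-N6, triple on the left, stands double on the right. No pair of atoms bonded on the left-hand side ends up unbonded, so nothing breaks outright.

The one change is the group on C5. In the thiazol-2-yl member it is a thiazole ring, joined through its carbon between the ring nitrogen and the ring sulfur; in the methyl member it is a single carbon with three hydrogens. On both sides of each reaction the group sits directly on C5, an atom whose bonds change: on the left as the alkene's substituent, on the right as the substituent on the ring carbon bonded to S9 and C3.

The same structures, optimised at B3LYP-D3(BJ)/def2-SVP, are used for both kinds of energy, and the harmonic frequencies come from that level; a difference of 1.0 kcal/mol or less is too close to call; above that, the lower reaction energy is the more negative or less positive one; the four reaction energies are computed at B3LYP-D3(BJ)/def2-SVP for the gas phase; right-hand side less left-hand side, taken between the separate, relaxed molecules of the two sides: that is either member's reaction energy; the conditions behind a free energy are an ideal gas at 1 atm for each molecule, and 298.15 K; two molecules end as one in both reactions: translation and rotation are given up for vibration, a loss of entropy that the free energy counts and the electronic energy does not.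

The reaction energies in electronic energy are -46.4 kcal/mol (the thiazol-2-yl member) and -49.0 kcal/mol (the methyl member); the two differ by 2.6 kcal/mol, with the methyl member the lower.

Taken in free energy, the reaction energy is -27.5 kcal/mol in the thiazol-2-yl member's case and -30.8 kcal/mol in the methyl member's: the methyl member is lower in reaction energy by 3.3 kcal/mol.

The difference, the methyl member's reaction energy less the thiazol-2-yl member's, is itself a reaction energy: that of a formal exchange, the methyl member's reaction run forwards and the thiazol-2-yl member's run backwards.

The shifts from electronic energy to free energy are +18.9 kcal/mol (the thiazol-2-yl member) and +18.2 kcal/mol (the methyl member); with its sign, the difference is -2.6 kcal/mol before and -3.3 kcal/mol after the change, 0.7 kcal/mol apart.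

For 1,131 pairs from 621 reactions of the class, a pair's difference changes by a median of 0.7 kcal/mol, against 17.4 kcal/mol for a reaction energy alone, both as sizes; in eight pairs out of ten the change is 1.4 kcal/mol or less; a lower member can be named in electronic energy in 879 pairs: in free energy the same member is lower in 802, the other in none, and the call is too close in 77; that count includes this pair.

For one more pair from the class, take the difference in free energy to be its value in electronic energy: within 1.4 kcal/mol of that value eight times out of ten; in 802 of the 879 ranked pairs the lower member stays the same; for a single reaction energy the median shift is 17.4 kcal/mol, two times the difference's 0.7 kcal/mol or more; the 1.4 kcal/mol reflects how the differences scatter, not how accurate the harmonic treatment is.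

In this pair the difference changes by 0.7 kcal/mol, within the rule's 1.4 kcal/mol; and the methyl member keeps the lower reaction energy from electronic energy to free energy.

How often such an estimate holds was counted on some computed cases of the class; for further cases it may hold less often.

B3LYP-D3(BJ)/def2-SVP puts the electronic reaction energies too high: on the same geometries ωB97M-V/def2-TZVP gives -53.9 kcal/mol for the thiazol-2-yl member and -55.9 kcal/mol for the methyl member.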